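How much of the new carbon-oxygen bond exists when this closure reaches its transition state? I start from the drawing: `CC[C:4](=[O:5])[CH-:7][N+:1]#[C:8]C#N>>CC[c:4]1[o:5][c:8](C#N)[n:1][cH:7]1`.

As drawn, from left to right, this step is a ring closure of a C-acyl nitrile ylide to an oxazole.

I walk along the chain. O5 is double-bonded to C4, and C4 carries the ethyl group. C4 is joined to C7, which carries one hydrogen and the formal negative charge. C7 is joined to N1, which carries the formal positive charge. N1 is triple-bonded to C8, and C8 carries the cyano group. The reacting ends are O5 and C8. The product is a five-membered ring.

Now I list the changes. C8-O5 forms. No bond breaks as drawn. C4-O5 drops to a single bond. C7-C4 gains double-bond character. C8-N1 also has to change, and I keep that in mind. Three questions are open. How long is the new contact at the saddle point? How far have its neighbours moved? Does charge shift between O5 and C8?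

I take the geometry next. The optimised structure has C8-O5 measuring 2.53 Å at the transition state, against C8-O5 measuring 1.36 Å at the product end of the path.

I need bond orders for the rest. By bond order is meant the Wiberg bond order in the IAO basis, by charge the IAO charge, at B3LYP-D3(BJ)/def2-SVP. For the new contact I read C8-O5 with a bond order of 0.16 at the transition state, and C8-O5 has made 10% of its change in bond order. That settles my opening question. The neighbours come next: I read C7-C4 with a bond order of 1.12, C4-O5 with a bond order of 1.71 and C8-N1 with a bond order of 2.07. So where does this point lie on the path? The transition state is early.

Now the charge question. I begin with O5 with a charge of -0.43 e at the reactant end of the path and C8 with a charge of 0.08 e. At the saddle point I find O5 with a charge of -0.42 e at the transition state and C8 with a charge of 0.12 e.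

How high is the climb? What follows is free energy (harmonic, 1 M) at ωB97X-D/def2-TZVP on geometries from B3LYP-D3(BJ)/def2-SVP in the gas phase, with each barrier counted from the minimum at the reactant end of the path, wherever nothing else is named. The calculation puts it at a 2.4 kcal/mol barrier above the minimum at the reactant end of the path, in free energy (harmonic, 1 M) at ωB97X-D/def2-TZVP//B3LYP-D3(BJ)/def2-SVP in the gas phase.

Where does the step end? I close the account with a -43.7 kcal/mol reaction energy between the minima at the two ends of the path, in free energy (harmonic, 1 M) at ωB97X-D/def2-TZVP//B3LYP-D3(BJ)/def2-SVP in the gas phase.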